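The reacting atoms can be located on the drawings alone. `C[C:5]#[N+:7][CH2-:6]` is a three-atom chain of C5, N7 and C6. C5 carries a methyl group, N7 carries the formal positive charge, and C6, a methylene end, carries the formal negative charge. The other molecule, `O=C(C(F)(F)F)[C:4]1=[CH:2]CCC1`, is a cyclopentene ring. Its double bond joins C4 and C2. C4 carries the trifluoroacetyl group and a ring methylene, while C2 carries one hydrogen and a ring methylene. The trifluoroacetyl group reaches C4 through its carbonyl carbon, which in turn holds the trifluoromethyl group.

Two new carbon-carbon bonds must form, one at each end of the chain, and the chain can meet the double bond in two orientations. The trifluoroacetyl-bearing carbon at substituted carbon path joins C5 to C4 and C6 to C2, as drawn in `C[C:5]#[N+:7][CH2-:6].O=C(C(F)(F)F)[C:4]1=[CH:2]CCC1>>C[C:5]1=[N:7][CH2:6][C@H:2]2CCC[C@@:4]12C(=O)C(F)(F)F`. The trifluoroacetyl-bearing carbon at unsubstituted carbon path joins C5 to C2 and C6 to C4, as drawn in `C[C:5]#[N+:7][CH2-:6].O=C(C(F)(F)F)[C:4]1=[CH:2]CCC1>>C[C:5]1=[N:7][CH2:6][C@:4]2(C(=O)C(F)(F)F)CCC[C@H:2]12`. In both products C4-C2 drops to a single bond, C5-N7 drops from a triple to a double bond, C4 becomes a quaternary carbon with four carbon neighbours, and C2 keeps its hydrogen. The two products differ in what stands on that quaternary carbon: the methyl-bearing C5 in one, the methylene C6 in the other.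

From these structures alone, the forecaster reasoned that C6 would be the nucleophilic end of the chain and C5 the less nucleophilic one. The forecaster judged that C2 would be the electrophilic end of the double bond. It expected that any negative charge building up would be best accommodated on C4 next to the carbonyl. It reasoned that the path joining C6 to C2 and C5 to C4 would pair the nucleophilic end with the electrophilic end. The rival path should be a mismatch in charge and orbital terms, with C5 on C2 and C6 on C4. The forecaster expected that placing the methyl-bearing C5 on the quaternary carbon would pull the other way, and it judged that the electronic matching should dominate. The forecaster expected that the path joining C5 to C4 would have the lower barrier.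

The level is ωB97M-V/def2-TZVP//B3LYP-D3(BJ)/def2-SVP in the gas phase, the energies are given in electronic energy and a barrier is counted from the separated molecules, unless something else is named. On the two barriers, the blind forecast that the trifluoroacetyl-bearing carbon at substituted carbon path would have the lower barrier does not hold: the barrier in electronic energy above the separated molecules at ωB97M-V/def2-TZVP//B3LYP-D3(BJ)/def2-SVP in the gas phase on the trifluoroacetyl-bearing carbon at substituted carbon path, -3.4 kcal/mol, and that on the trifluoroacetyl-bearing carbon at unsubstituted carbon path, -2.7 kcal/mol, are about the same.

The saddle points themselves come next. Both transition states have the s-trans shape at the non-reacting carbonyl group on C4. For the path joining C5 to C4, C6-C2 at the transition state of the trifluoroacetyl-bearing carbon at substituted carbon path, 2.42 Å, is shorter than C5-C4, 2.67 Å. The bond orders are of Wiberg's kind, in the IAO basis, at B3LYP-D3(BJ)/def2-SVP. Along this path, C5-C4 has covered 7% of the way to its product bond order at the transition state of the trifluoroacetyl-bearing carbon at substituted carbon path, and C6-C2 has covered 22% of the way to its product bond order.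

The rival path pairs the same four carbon atoms the other way round. Here C6-C4 at the transition state of the trifluoroacetyl-bearing carbon at unsubstituted carbon path, 2.87 Å, is longer than C5-C2, 2.36 Å. Its bond orders supply the companion figures: C5-C2 has covered 20% of the way to its product bond order at the transition state of the trifluoroacetyl-bearing carbon at unsubstituted carbon path, and C6-C4 has covered 8% of the way to its product bond order. The transition state is early in both paths.

Set side by side, the barrier in electronic energy above the separated molecules at ωB97M-V/def2-TZVP//B3LYP-D3(BJ)/def2-SVP in the gas phase of the trifluoroacetyl-bearing carbon at unsubstituted carbon path and that of the trifluoroacetyl-bearing carbon at substituted carbon path lie 0.7 kcal/mol apart, which counts as about the same. The trifluoroacetyl-bearing carbon at substituted carbon path and the trifluoroacetyl-bearing carbon at unsubstituted carbon path lie too close to name a winner.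

The calculation also has a barrier on the trifluoroacetyl-bearing carbon at substituted carbon path of -8.3 kcal/mol in electronic energy above the separated molecules at B3LYP-D3(BJ)/def2-SVP in the gas phase. Beside it stands a barrier on the trifluoroacetyl-bearing carbon at unsubstituted carbon path of -7.3 kcal/mol in electronic energy above the separated molecules at B3LYP-D3(BJ)/def2-SVP in the gas phase.

The product side remains. The reaction energy in electronic energy between the separate, relaxed molecules of the two sides at ωB97M-V/def2-TZVP//B3LYP-D3(BJ)/def2-SVP in the gas phase on the trifluoroacetyl-bearing carbon at substituted carbon path, -74.9 kcal/mol, and that on the trifluoroacetyl-bearing carbon at unsubstituted carbon path, -75.7 kcal/mol, are about the same.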